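`O=[C:7]1[O:3][CH2:2][C@H:9]1c1ccccn1>>O=[C:7]=[O:3].c1ccc([CH:9]=[CH2:2])nc1`

`O=[C:7]1[O:3][CH2:2][C@H:9]1c1ccncc1>>O=[C:7]=[O:3].c1cc([CH:9]=[CH2:2])ccn1`

As drawn, from left to right, either reaction is a loss of carbon dioxide from a beta-lactone ([2+2] cycloreversion to an alkene).

The four-membered ring stays the same in both reactions, and so does what happens to it. In the 2-pyridyl member and the 4-pyridyl member alike, the ring is made up of the carbonyl carbon C7, the ring oxygen O3, the methylene carbon C2 and the stereocentre C9, which carries one hydrogen and a pyridine ring. Two bonds break, C9-C7 and C2-O3, and no bond forms between atoms that were not already joined. O3-C7 rises to a double bond, and C9-C2 rises to a double bond. C7 leaves with its two oxygens, while C9 and C2 stay behind as a vinyl group, and C9 is then no longer a stereocentre.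

The one change is the place of the nitrogen in the pyridine ring. In both members a ring carbon is attached directly to C9, so the group stands on an atom that loses a bond. In the 2-pyridyl member the nitrogen is next to that ring carbon; in the 4-pyridyl member it lies directly across the ring from it. The products are carbon dioxide, common to both, and a vinylpyridine that keeps the nitrogen where its member had it.

Two barriers that lie 1.0 kcal/mol or less apart count as too close to call; for either member a barrier is the height above the reactant at its lowest located minimum; one set of geometries, from the gas phase, serves both media; the numbers compared are electronic energies at B3LYP-D3(BJ)/def2-SVP.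

The barriers in the gas phase are 36.6 kcal/mol for the 2-pyridyl member and 37.9 kcal/mol for the 4-pyridyl member; the gap is 1.3 kcal/mol, and the lower barrier is the 2-pyridyl member's.

In a conductor-like polarizable continuum model of acetonitrile, the 2-pyridyl member has a barrier of 36.1 kcal/mol and the 4-pyridyl member one of 37.3 kcal/mol: the two lie 1.2 kcal/mol apart, and the 2-pyridyl member has the lower barrier.

The change from the gas phase to the conductor-like model of acetonitrile moves the 2-pyridyl member's barrier by -0.5 kcal/mol and the 4-pyridyl member's by -0.6 kcal/mol; the gap, the 4-pyridyl member's barrier less the 2-pyridyl member's, goes from +1.3 kcal/mol to +1.2 kcal/mol: a move of 0.1 kcal/mol.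

With 196 pairs of 106 reactions of this class counted, the same change of medium moves a barrier by 4.3 kcal/mol in the median and a pair's gap by 1.4 kcal/mol, sizes without sign; eight of ten gaps move by 3.1 kcal/mol or less; of the 151 pairs whose gap is called in the gas phase, the order in the conductor-like model of acetonitrile is the same in 140, the reverse in none and too close to call in 11; the count takes in this pair too.

As for a further pair of this class, the gap in the gas phase stands for the gap in the conductor-like model of acetonitrile, give or take 3.1 kcal/mol in eight cases of ten; against a gap's 1.4 kcal/mol, a barrier's own median move is 4.3 kcal/mol: twice as much or more; none of these numbers says how accurate the continuum model is.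

With 0.1 kcal/mol, the move of this pair's gap lies within the allowance of 3.1 kcal/mol; the 2-pyridyl member has the lower barrier in the gas phase and in the conductor-like model of acetonitrile alike: the order holds.

How often such an estimate holds was counted on some computed cases of the class; for further cases it may hold less often.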